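What actually happens, bond by bond, in `O=c1o[cH:7][cH:2][cH:1][cH:5]1.C1CC1[C:4]#[CH:8]>>O=C1O[C@@H:7]2[CH:2]=[CH:1][C@H:5]1[CH:8]=[C:4]2C1CC1`?

Let us begin with the neighbours of the reacting atoms. Read the six-membered ring of the first molecule round from its carbonyl carbon: ring oxygen, C7, C2, C1, C5, then back to the carbonyl carbon. C7 therefore carries the ring oxygen, and C5 carries the carbonyl carbon. In the second molecule, C4 carries the cyclopropyl group and C8 carries a hydrogen. Partner A is `O=c1[cH:5][cH:1][cH:2][cH:7]o1`, which bears C1, C2, C5 and C7, and partner B is `[CH:8]#[C:4]C1CC1`, which bears C4 and C8.

As drawn, from left to right, this step is a Diels-Alder reaction of a 2-pyrone with an alkyne.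

Two bonds form, C5-C8 and C7-C4. A new ring of six carbons closes through C5, C8, C4, C7, C2 and C1, and the carbonyl carbon and ring oxygen now span it as a bridge. In the drawn product, C1-C2 is a double bond, C5-C1 and C2-C7 are single bonds, and C8-C4 is a double bond where the alkyne had a triple bond.

That leaves several open questions. Does one new bond run ahead of the other? Where on the path does the saddle point lie? How high is it, and where does the step end?

The optimised saddle point has lengths of 2.20 Å for C5-C8 and 2.23 Å for C7-C4 at the transition state. Bond orders are Wiberg bond orders in the IAO basis and charges are IAO charges, at B3LYP-D3(BJ)/def2-SVP. Here we find a bond order of 0.35 for C5-C8 at the transition state and a bond order of 0.32 for C7-C4. At the transition state, C5-C8 and C7-C4 are about equally far along, and along the path C5-C8 and C7-C4 change together. The two forming bonds have made 34% of their change in bond order on average at the transition state, and the saddle point is early. As for the shape of the route, the path has a single stage.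

Does either partner hand electrons to the other on the way? The saddle point carries a net charge of -0.01 e on partner A at the transition state and a net charge of 0.01 e on partner B at the transition state.

Now for the energies. Unless something else is named, an energy here is an electronic energy at ωB97X-D/def2-TZVP on geometries from B3LYP-D3(BJ)/def2-SVP in the gas phase, and a barrier is counted from the complex of the two partners. The climb comes out as a barrier of 30.8 kcal/mol in electronic energy above the complex of the two partners at ωB97X-D/def2-TZVP//B3LYP-D3(BJ)/def2-SVP in the gas phase.

What does it cost to bend each partner into shape? The electronic distortion energy of partner B at B3LYP-D3(BJ)/def2-SVP in the gas phase, 13.8 kcal/mol, is smaller than that of partner A, 20.0 kcal/mol. Set against those costs stands an electronic interaction energy of -13.7 kcal/mol between the two distorted partners at the transition state at B3LYP-D3(BJ)/def2-SVP in the gas phase.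

And the end of the step? The path finishes with C5-C8 at 1.53 Å at the product end of the path and C7-C4 at 1.53 Å. The calculation closes the step with a reaction energy of -31.5 kcal/mol in electronic energy between the minima at the two ends of the path at ωB97X-D/def2-TZVP//B3LYP-D3(BJ)/def2-SVP in the gas phase.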